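`Fc1ccccc1[C:3]#[N+:2][S-:9].FC(F)(F)[C:7]#[CH:4]>>Fc1ccccc1-[c:3]1[n:2][s:9][cH:4][c:7]1C(F)(F)F`

`Fc1ccccc1[C:3]#[N+:2][S-:9].FC(F)[C:7]#[CH:4]>>Fc1ccccc1-[c:3]1[n:2][s:9][cH:4][c:7]1C(F)F`

Each of the two reactions drawn here, read from left to right, is a 1,3-dipolar cycloaddition of a nitrile sulfide to an alkyne.

The single change between the two structures is one atom in the group on C7: that group's carbon bears three fluorines in the trifluoromethyl member, and two fluorines and a hydrogen in the difluoromethyl member. The rest of the drawing is shared. The nitrile sulfide, identical in both, is a chain of three atoms, C3, N2 and S9, with C3 triple-bonded to N2, a formal positive charge on N2 and a formal negative charge on S9. C3 carries a benzene ring with a fluorine on the ring position next to the point of attachment. The other molecule is a terminal alkyne with the triple bond C7-C4: C4 bears a hydrogen, and C7 bears the varied group.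

In both members two bonds form, C3-C7 and S9-C4, and no bond as drawn breaks. The C3-N2 and C7-C4 triple bonds become bonds of the new ring. The varied group sits directly on a reacting atom: C7 is one end of the new C3-C7 bond.

Each product is an isothiazole, a five-membered ring of C3, N2, S9, C4 and C7. In that ring N2 and S9 are bonded to each other, C3 carries the fluorinated benzene ring, C4 carries its hydrogen, and C7 carries the varied group. The trifluoromethyl member gives the trifluoromethyl isothiazole, and the difluoromethyl member gives the difluoromethyl isothiazole.

At 1.0 kcal/mol or less a gap counts as too close to call; for either member a barrier is the height above the separated molecules; one set of geometries, from B3LYP-D3(BJ)/def2-SVP, serves both kinds of energy, and the harmonic frequencies come from there too; every barrier below is computed at B3LYP-D3(BJ)/def2-SVP in the gas phase; for the free energies every molecule counts as an ideal gas at 1 atm and 298.15 K; from two separated molecules a barrier in free energy also counts the free motion that is lost when the two move as one at the saddle point, which the electronic energy leaves out.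

The trifluoromethyl member comes to a barrier of 2.8 kcal/mol in electronic energy, the difluoromethyl member to one of 3.9 kcal/mol, a gap of 1.1 kcal/mol with the trifluoromethyl member as the lower.

The trifluoromethyl member's barrier stands at 15.3 kcal/mol and the difluoromethyl member's at 17.0 kcal/mol in free energy: the trifluoromethyl member has the lower barrier, by 1.7 kcal/mol.

The change from electronic energy to free energy moves the trifluoromethyl member's barrier by +12.5 kcal/mol and the difluoromethyl member's by +13.1 kcal/mol: the gap (the difluoromethyl member's barrier less the trifluoromethyl member's) goes from +1.1 kcal/mol to +1.7 kcal/mol and so moves by 0.6 kcal/mol.

For the 343 pairs counted in this class, which 273 reactions make up, the same change of the kind of energy moves a barrier by 11.8 kcal/mol in the median and a pair's gap by 0.4 kcal/mol, sizes without sign; eight of ten gaps move by 1.0 kcal/mol or less; counted over the 116 pairs whose gap is called in electronic energy: the same order in free energy in 84, the other order in none, too close to call in 32; the count takes in this pair too.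

Turning to a further pair of the class, the gap in electronic energy carries over to free energy as it is, within 1.0 kcal/mol in eight cases of ten; against a gap's 0.4 kcal/mol, a barrier's own median move is 11.8 kcal/mol: twice as much or more; these numbers are on the change of the kind of energy alone, not on how true the harmonic treatment is.

With 0.6 kcal/mol, the move of this pair's gap lies within the allowance of 1.0 kcal/mol; the order of the two holds, with the trifluoromethyl member the lower in electronic energy as in free energy.

How often such an estimate holds was counted on some computed cases of the class; for further cases it may hold less often.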